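The bonds to make and break in `c1coc([C:6]([C:5]2=[C:7]([CH3:2])CCCC2)=[O:8])c1>>c1coc(/[C:6](=[C:5]2\CCCC[C:7]2=[CH2:2])[OH:8])c1` are H2-O8, which forms, and H2-C2, which breaks. As drawn, from left to right, this step is a [1,5] sigmatropic shift of hydrogen from a methyl group, cis to the carbonyl group, to the oxygen of an enone or enal, giving a dienol. The reactant is a ketone whose carbonyl carbon carries a furan ring on one side and a six-membered carbon ring on the other. C6 is that carbonyl carbon and O8 its oxygen. C6 is bonded to C5, a ring carbon, and C5 is joined by the one ring double bond to C7. C7 bears the methyl group, whose carbon is C2 and one of whose three hydrogens is H2. Neither C5 nor C7 carries a hydrogen of its own. The chain of reacting atoms runs H2, C2, C7, C5, C6, O8, and H2 passes from C2 to O8 at its far end. In the product O8 bears the former H2 as a hydroxyl group and C2 is a methylene end on the ring. C5-C6 rises to a double bond and C2-C7 rises to a double bond, while C7-C5 drops to a single bond and C6-O8 drops to a single bond. On geometries from B3LYP-D3(BJ)/def2-SVP throughout: electronic energies in the gas phase, with barriers from the reactant at its lowest located minimum. The barrier of this step: 27.2 kcal/mol at B3LYP-D3(BJ)/def2-SVP; 29.3 kcal/mol at B3LYP-D3(BJ)/def2-TZVP; the move, +2.1 kcal/mol. Eight of ten of the 225 steps of its class computed alike show a move between +0.7 kcal/mol and +1.7 kcal/mol, with a median of +1.1 kcal/mol: this step lies over the upper end of that span. What to allow for on a next step of this class computed alike: 0.6 kcal/mol around the barrier at B3LYP-D3(BJ)/def2-SVP with the class's median added, as in eight of ten or more of these steps. Left as they are, this step's two barriers are 2.1 kcal/mol apart; the sum with the median is 28.3 kcal/mol, 1.0 kcal/mol the distance left: outside the allowance. This step is itself among the 225 steps counted.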